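Let us put the fork on the board. Every path starts from the same two molecules: the diene `CS(=O)(=O)[C:2]([CH:3]=[CH2:8])=[CH2:7]`, with a methylsulfonyl group on C2, and the aldehyde `FC[CH:1]=[O:5]`, with a fluoromethyl group on C1. The two ends of the diene are the methylene carbons C7, attached to C2, and C8, attached to C3. The aldehyde offers C1 and O5. Two bonds form on every path, and there are two ways to pair these atoms. In the meta orientation, C7-C1 and C8-O5 form, as drawn in `CS(=O)(=O)[C:2]([CH:3]=[CH2:8])=[CH2:7].FC[CH:1]=[O:5]>>CS(=O)(=O)[C:2]1=[CH:3][CH2:8][O:5][C@@H:1](CF)[CH2:7]1`. In the para orientation, C8-C1 and C7-O5 form, as drawn in `CS(=O)(=O)[C:2]([CH:3]=[CH2:8])=[CH2:7].FC[CH:1]=[O:5]>>CS(=O)(=O)[C:2]1=[CH:3][CH2:8][C@H:1](CF)[O:5][CH2:7]1`. In the drawings of both orientations, C2-C3 rises to a double bond, C7-C2 and C3-C8 drop to a single bond, and C1-O5 drops to a single bond.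

Each orientation splits again, into an endo and an exo path, which make the same bonds and go by different names. That gives four paths, and at each transition state the reacting atoms form a ring of six atoms.

What do we want to know? Which pairing of atoms has the lower barrier? Within one pairing, how do endo and exo compare? And at each saddle point, how far have the two new bonds come?

We walk through the four saddle points in turn, reading distances and progress; bond orders are Wiberg bond orders in the IAO basis, at B3LYP-D3(BJ)/def2-SVP.

Exo meta goes up on the board. The optimised structure has lengths of 2.10 Å for C7-C1 and 2.02 Å for C8-O5 at the transition state of the exo meta path. Here C7-C1 has made 44% of its change in bond order, and C8-O5 has made 37% of its change in bond order.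

Now exo para, with the other pairing of atoms. Its saddle point has lengths of 2.11 Å for C8-C1 and 2.00 Å for C7-O5 at the transition state of the exo para path. In bond order, C8-C1 has made 43% of its change in bond order, and C7-O5 has made 38% of its change in bond order.

Endo para makes the same two bonds. The computed geometry shows lengths of 2.09 Å for C8-C1 and 1.95 Å for C7-O5 at the transition state of the endo para path. Here C8-C1 has made 43% of its change in bond order, and C7-O5 has made 41% of its change in bond order.

Endo meta brings us back to the first pairing of atoms. In the calculation we find lengths of 2.02 Å for C7-C1 and 2.07 Å for C8-O5 at the transition state of the endo meta path. Here C7-C1 has made 47% of its change in bond order, and C8-O5 has made 34% of its change in bond order.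

We have four geometries on the board, and the next question is how high each saddle point stands. Unless something else is named, an energy here is an electronic energy at ωB97M-V/def2-TZVP on geometries from B3LYP-D3(BJ)/def2-SVP in the gas phase and a barrier is counted from the separated molecules.

Now the four paths, set side by side. In rising order of the barrier in electronic energy above the separated molecules at ωB97M-V/def2-TZVP//B3LYP-D3(BJ)/def2-SVP in the gas phase: the endo para path, 18.7 kcal/mol; the exo para path, 20.5 kcal/mol; the endo meta path, 23.4 kcal/mol, and the exo meta path, 23.8 kcal/mol, about the same.

Let us take the para pair. Across those two, the endo para path is favoured over the exo para path, of the paths computed. The gap between them is plain from the calculation: the barrier in electronic energy above the separated molecules at ωB97M-V/def2-TZVP//B3LYP-D3(BJ)/def2-SVP in the gas phase of the exo para path lies 1.8 kcal/mol above that of the endo para path.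

Now we cross the fork in atom pairing. Between the two endo paths, the barrier in electronic energy above the separated molecules at ωB97M-V/def2-TZVP//B3LYP-D3(BJ)/def2-SVP in the gas phase of the endo meta path lies 4.7 kcal/mol above that of the endo para path. For the remaining comparison, the barrier in electronic energy above the separated molecules at ωB97M-V/def2-TZVP//B3LYP-D3(BJ)/def2-SVP in the gas phase of the exo meta path lies 5.1 kcal/mol above that of the endo para path. The series spans a range of 5.1 kcal/mol between the lowest and the highest value of the barrier in electronic energy above the separated molecules at ωB97M-V/def2-TZVP//B3LYP-D3(BJ)/def2-SVP in the gas phase in the series.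

Next, the saddle points themselves. On endo para, how do the two new bonds stand against each other? C8-C1 and C7-O5 are about equally far along at the transition state of the endo para path.

Where along the reaction do the saddle points stand? The transition state is central in all four paths.

And what do the two sides of each reaction give us in energy? In rising order of the reaction energy in electronic energy between the separate, relaxed molecules of the two sides at ωB97M-V/def2-TZVP//B3LYP-D3(BJ)/def2-SVP in the gas phase: the endo meta path, -33.4 kcal/mol, and the exo meta path, -33.4 kcal/mol, and the endo para path, -32.7 kcal/mol, and the exo para path, -32.7 kcal/mol, about the same.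

We finish with one more pass through the four paths. We write up a 17.7 kcal/mol barrier in electronic energy above the separated molecules at B3LYP-D3(BJ)/def2-SVP in the gas phase on the exo meta path. Beside it goes a 14.9 kcal/mol barrier in electronic energy above the separated molecules at B3LYP-D3(BJ)/def2-SVP in the gas phase on the exo para path. Then comes a 12.1 kcal/mol barrier in electronic energy above the separated molecules at B3LYP-D3(BJ)/def2-SVP in the gas phase on the endo para path. Under that we put a 16.1 kcal/mol barrier in electronic energy above the separated molecules at B3LYP-D3(BJ)/def2-SVP in the gas phase on the endo meta path.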